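The forecaster could see the structures and nothing from the calculation. It had the lactone `C[Si](C)(C)[C:3]1=[CH:7][CH2:8][C:1](=O)[O:5][CH2:4]1`, the products `C=CC(=C)[Si](C)(C)C` and carbon dioxide, the list of bonds that change, the level of theory and the medium. It had no energy, no distance and no charge.

The drawing itself says a good deal. The six-membered ring runs from C3 through C7, C8, C1, O5 and C4 and back to C3. C1 is the carbonyl carbon of the ester group, O5 is the ring oxygen, C3 and C7 share the ring double bond, and the trimethylsilyl group sits on C3. C4 is a methylene joined to O5 and C3, and C8 is a methylene joined to C7 and C1. Two bonds break, C8-C1 and C4-O5. C8-C7 rises to a double bond, C3-C4 rises to a double bond, O5-C1 rises to a double bond and C7-C3 drops to a single bond. Opening the ring in this way releases C1 with O5 as carbon dioxide and leaves C4, C3, C7 and C8 as the carbon chain of the diene. The drawing leaves open how far each bond has gone at the transition state and how high the barrier stands.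

The forecaster judged the two breaking bonds to be unequal. It reasoned that cleavage of C4-O5 would let the oxygen take partial negative charge while C4 would develop allylic cationic character. The forecaster argued that the silicon group on C3 should stabilise a developing positive centre at C4, which is probably mistaken, since a C-Si bond on the middle carbon of an allyl unit lies nearly at right angles to the emptying orbital and can give little help. The forecaster expected C8-C1 to be the longer of the two at the transition state. C4-O5 should then be the shorter one, with both bonds stretched and neither gone. The forecaster concluded that the transition state would lie midway along the path and would be central. For the barrier, the forecaster reasoned that the product side would form no aromatic ring. The driving force would come from forming carbon dioxide and from the fragmentation itself. The forecaster expected the barrier to reflect this, and it reasoned that the silicon group would lower it somewhat.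

Those are the expectations, and the calculation now speaks to them one at a time, beginning with the geometry. It locates a saddle point with a single imaginary frequency of 564i cm-1. For the carbon-carbon bond, the optimised structures have C8-C1 measuring 1.52 Å at the reactant end of the path and C8-C1 measuring 1.80 Å at the transition state. The forecast of 2.30 Å for C8-C1 was 0.50 Å too long. The carbon-oxygen bond then shows C4-O5 measuring 1.43 Å at the reactant end of the path and C4-O5 measuring 2.18 Å at the transition state. On this second distance, the forecast of 2.10 Å for C4-O5 was 0.08 Å too short, which counts as a hit.

The next question is how far each bond has travelled, and here charges are IAO charges and bond orders are Wiberg bond orders in the IAO basis, at B3LYP-D3(BJ)/def2-SVP. The two breaking bonds come to a C8-C1 bond order of 0.58 at the transition state and a C4-O5 bond order of 0.28. Around the ring, the same structure has a C8-C7 bond order of 1.33, a C3-C4 bond order of 1.50 and an O5-C1 bond order of 1.53. For C7-C3 it has a C7-C3 bond order of 1.39. Within the motion across the saddle, of the stretching of the two breaking bonds in the imaginary mode, C8-C1 makes up 65%. C8-C1 has made 39% of its change in bond order at the transition state, and C4-O5 has made 70% of its change in bond order. On average the two breaking bonds stand at 55% of their change in bond order. The blind forecast that the transition state would be central holds: the saddle point is central. The path runs in one stage, and along the path C4-O5 changes before C8-C1.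

That leaves the energy of the step. What follows is electronic energy at ωB97M-V/def2-TZVP on geometries from B3LYP-D3(BJ)/def2-SVP in the gas phase wherever nothing else is named, with each barrier counted from the reactant at its lowest located minimum. The fragmentation comes with a reaction energy of 4.1 kcal/mol in electronic energy between the separate, relaxed molecules of the two sides at ωB97M-V/def2-TZVP//B3LYP-D3(BJ)/def2-SVP in the gas phase. The step itself has a barrier in electronic energy above the reactant at its lowest located minimum at ωB97M-V/def2-TZVP//B3LYP-D3(BJ)/def2-SVP in the gas phase that comes to 45.8 kcal/mol. The blind forecast of 38.0 kcal/mol for the barrier in electronic energy above the reactant at its lowest located minimum at ωB97M-V/def2-TZVP//B3LYP-D3(BJ)/def2-SVP in the gas phase was 7.8 kcal/mol too low.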